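Bonds to make and break, read off `COc1ccc[c:8]([O:7]/[C:5](C)=[N:2]/C)c1>>COc1ccc[c:8]([N:2](C)[C:5](C)=[O:7])c1`: C8-N2 forms and C8-O7 breaks. As drawn, from left to right, this step is a Chapman rearrangement. Left side: an aryl imidate, with O7 as the link between the benzene ring at C8 and the imidate carbon C5. There C5 carries a double bond to N2 and a single bond to O7. Right side: a tertiary amide, with N2 as the link between the ring at C8 and C5. O7 has no bond to the ring on this side, and it ends as the carbonyl oxygen on C5. O7-C5 rises to a double bond and C5-N2 drops to a single bond, each as the drawing shows. O7 and N2 are bonded to C5 on both sides, so the ring carbon C8 trades one end of a three-atom oxygen-carbon-nitrogen unit for the other. At the reacting atoms, C5 bears a methyl group and N2 bears a methyl group. On the ring, a methoxy group stands meta to C8, and neither position ortho to C8 carries a substituent. Both sides hold the same atoms, so the two molecules are isomers, and neither side carries a formal charge. Both reaction energies are differences between the reactant and the product, each at its lowest located minimum, product side less reactant side; the class is one in which one molecule becomes another; a single level serves throughout, B3LYP-D3(BJ)/def2-SVP in the gas phase, for geometries and harmonic frequencies too. This step's reaction energy: -21.1 kcal/mol in electronic energy, -20.7 kcal/mol with zero-point energy; the correction is +0.4 kcal/mol. Zero-point energy is what vibrations hold even at absolute zero; no molecule is gained or lost here, so the correction reflects stiffer or softer vibrations, not more or fewer of them. Taking every class together, over 14,077 computed steps in which one molecule becomes another, none larger than 26 non-hydrogen atoms, the corrections centre on a median of 0.0 kcal/mol, with four in five between -0.9 kcal/mol and +1.8 kcal/mol; so a step of no known class is estimated by its electronic reaction energy unchanged, with 1.8 kcal/mol as the margin. Counting this class alone, 151 steps give a median correction of +0.6 kcal/mol, four in five between +0.3 kcal/mol and +0.8 kcal/mol; this step's own correction lies inside that range. To estimate the reaction energy with zero-point energy of a further step of this class, add 0.6 kcal/mol to its electronic reaction energy and allow 0.3 kcal/mol, that range's farthest reach from its median; what the margin covers is the correction's spread, not the error of a reaction energy. Worked on this step, the rule by the count of molecules keeps -21.1 kcal/mol; computed: -20.7 kcal/mol; 0.4 kcal/mol apart, inside the count's margin of 1.8 kcal/mol. By the class's median, -21.1 kcal/mol plus 0.6 kcal/mol, the estimate for this step is -20.5 kcal/mol: a gap of 0.2 kcal/mol to the computed -20.7 kcal/mol, inside the class's margin of 0.3 kcal/mol; on this step the class's rule is the closer of the two.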